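Student: When someone quotes the barrier of this cycloaddition, which number do they mean?

Tutor: Look at the structures before any number. The dipole `Br[C:4]#[N+:9][O-:2]` carries a bromine on C4, and its formally negative O2 sits on the formally positive N9. The alkyne `CC[C:3]#[C:8]C(=O)OC` has an ethyl group on C3 and a methyl ester group on C8. In the product `CC[c:3]1[o:2][n:9][c:4](Br)[c:8]1C(=O)OC` the C4-C8 bond forms and the O2-C3 bond forms, so a five-membered ring closes with the bromine next to the ester.

From the structures alone, the forecaster reasoned that the ester would pull down the accepting orbital of the alkyne and make the addition easy. It thought that the ethyl group and the bromine would each add something to the climb. For the reaction energy, the forecaster argued that two pi bonds would be traded for two sigma bonds. It expected the new ring and the loss of a high-energy dipole to make the step strongly downhill.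

Now a convention is needed: what follows is electronic energy at ωB97M-V/def2-TZVP on geometries from B3LYP-D3(BJ)/def2-SVP in the gas phase wherever nothing else is named, with each barrier counted from the separated molecules. For this saddle point the calculation finds a 9.8 kcal/mol barrier in electronic energy above the separated molecules at ωB97M-V/def2-TZVP//B3LYP-D3(BJ)/def2-SVP in the gas phase. On the climb, the blind forecast of 13.0 kcal/mol for the barrier in electronic energy above the separated molecules at ωB97M-V/def2-TZVP//B3LYP-D3(BJ)/def2-SVP in the gas phase came out 3.2 kcal/mol too high. The product side comes with a reaction energy of -97.3 kcal/mol in electronic energy between the separate, relaxed molecules of the two sides at ωB97M-V/def2-TZVP//B3LYP-D3(BJ)/def2-SVP in the gas phase. The blind forecast of -72.0 kcal/mol for the reaction energy in electronic energy between the separate, relaxed molecules of the two sides at ωB97M-V/def2-TZVP//B3LYP-D3(BJ)/def2-SVP in the gas phase came out 25.3 kcal/mol too high.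

That is one meaning of the word. Change the kind of energy and the same saddle point gets other numbers. With zero-point energy included we have a 10.2 kcal/mol barrier in electronic energy with zero-point energy above the separated molecules at ωB97M-V/def2-TZVP//B3LYP-D3(BJ)/def2-SVP in the gas phase. The enthalpy version is a 9.5 kcal/mol barrier in enthalpy above the separated molecules at ωB97M-V/def2-TZVP//B3LYP-D3(BJ)/def2-SVP in the gas phase. Free energy is the next kind, and there going from electronic energy to free energy (harmonic, 1 atm) at B3LYP-D3(BJ)/def2-SVP in the gas phase raises the barrier, counted from the separated molecules, by 13.0 kcal/mol. The harmonic value itself is a 22.8 kcal/mol barrier in free energy (harmonic, 1 atm) above the separated molecules at ωB97M-V/def2-TZVP//B3LYP-D3(BJ)/def2-SVP in the gas phase.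

Soft vibrations can be handled differently. In the treatment after Grimme, the entropy of each vibration lies between that of a harmonic oscillator and that of a free rotor, closer to the rotor the softer the vibration is, while zero-point energy and enthalpy stay harmonic. With that treatment and the other standard state, the result is a 20.8 kcal/mol barrier in free energy (low modes after Grimme, 1 M) above the separated molecules at ωB97M-V/def2-TZVP//B3LYP-D3(BJ)/def2-SVP in the gas phase.

The last choice is where the count starts. The two partners can form a complex, and from there the same saddle point means a 14.7 kcal/mol barrier in electronic energy above the complex of the two partners at ωB97M-V/def2-TZVP//B3LYP-D3(BJ)/def2-SVP in the gas phase.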